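`N#C/[CH:1]=[CH:3]\[CH:9]=[CH2:7].N#C/[CH:6]=[CH:2]/Cl`

Draw the two reactions side by side and the alkene partner is the same in both: `N#C/[CH:6]=[CH:2]/Cl`, with a cyano group on C6 and a chlorine on C2. The diene runs C1, C3, C9, C7, and its variable group stands on the end carbon C1. In one member that group is a cyano group, `[CH2:7]=[CH:9]/[CH:3]=[CH:1]\C#N`; in the other it is a methoxy group, `[CH2:7]=[CH:9]/[CH:3]=[CH:1]\OC`. C1-C2 forms at that end, C7-C6 forms at the other, and a ring of six atoms closes. The change therefore sits directly on an atom that gains a bond.

The forecaster reasoned that the alkene would be short of electrons. The forecaster reasoned that the barrier would hang mainly on how rich in electrons the diene was at C1 and C7. It reasoned that a methoxy group on C1 would push electron density into the diene. A cyano group on C1 would pull density out, the forecaster argued. The forecaster pictured a cyano diene meeting a cyano alkene as a mismatched pair. The forecaster expected the methoxy gain to be tempered since C1 joins the chlorine-bearing C2 and the cyano-bearing C6 goes to C7. The forecaster expected the methoxy diene to have the lower barrier and guessed a size for the gap.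

Barriers are counted from the separated molecules; unless something else is named they are given in electronic energy, in the gas phase, at ωB97M-V/def2-TZVP//B3LYP-D3(BJ)/def2-SVP. The blind forecast that the methoxy member would have the lower barrier holds: the barrier in electronic energy above the separated molecules at ωB97M-V/def2-TZVP//B3LYP-D3(BJ)/def2-SVP in the gas phase for the cyano member, 25.3 kcal/mol, is higher than that for the methoxy member, 21.1 kcal/mol. As for the size, the blind forecast of 4.0 kcal/mol for the gap by which the methoxy member would lie below the other, both barriers taken in electronic energy above the separated molecules at ωB97M-V/def2-TZVP//B3LYP-D3(BJ)/def2-SVP in the gas phase, came out 0.2 kcal/mol too small, which counts as a hit. In the calculation, the barrier in electronic energy above the separated molecules at ωB97M-V/def2-TZVP//B3LYP-D3(BJ)/def2-SVP in the gas phase of the cyano member lies 4.2 kcal/mol above that of the methoxy member.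

The bond to ask about next is C1-C2, a new bond on the atom that carries the changed group. C1-C2 at the transition state of the methoxy member, 2.17 Å, is shorter than that bond at the transition state of the cyano member, 2.25 Å. The other new bond is C7-C6, at the opposite end of the diene. C7-C6 at the transition state of the cyano member, 2.25 Å, is shorter than that bond at the transition state of the methoxy member, 2.30 Å. Within the methoxy member, C7-C6 at the transition state of the methoxy member, 2.30 Å, is longer than C1-C2, 2.17 Å. Within the cyano member, C7-C6 at the transition state of the cyano member, 2.25 Å, and C1-C2, 2.25 Å, are about the same.

Bond orders are Wiberg bond orders in the IAO basis, at B3LYP-D3(BJ)/def2-SVP. At the transition state of the cyano member, C7-C6 and C1-C2 are about equally far along. The two members are about the same in the mean share of their change in bond order that the two forming bonds have made and the synchronicity, all at the transition state. The transition state is early in both members.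

Each product is a six-membered ring with its double bond at C9-C3. The reaction energy in electronic energy between the separate, relaxed molecules of the two sides at ωB97M-V/def2-TZVP//B3LYP-D3(BJ)/def2-SVP in the gas phase for the methoxy member, -44.1 kcal/mol, is lower than that for the cyano member, -42.2 kcal/mol. For a second reading of the two barriers, the barrier in electronic energy above the separated molecules at B3LYP-D3(BJ)/def2-SVP in the gas phase for the cyano member, 19.1 kcal/mol, is higher than that for the methoxy member, 14.7 kcal/mol.

And the C1-C2 distance at the transition state: does it go along with the barrier here?

In this pair the lower barrier in electronic energy above the separated molecules at ωB97M-V/def2-TZVP//B3LYP-D3(BJ)/def2-SVP in the gas phase goes with the shorter C1-C2 distance at the transition state.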